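Which bonds have to be made and broken in `[H]/N=[CH:4]/[C:5](=N/[H])/[CH:8]=[C:3](/C)O>>[H]/N=[CH:4]/[C:3](C)(O)[CH:8]=[C:5]=N`, and what do I allow for on the barrier of a next step like it?

The bond to be made is C3-C4, and the bond to be broken is C5-C4. What is called its class here: steps of two public data sets, computed anew, whose bonds form, break and change in order between the same elements and in the same pattern as this one's.

Let us read the reactant along its chain. It is an open chain with no ring, and it carries two imine groups, each with a hydrogen on its nitrogen. One imine carbon is C4, which bears one hydrogen and is joined to C5. The other imine carbon is C5, which holds its nitrogen by a double bond and has C4 and C8 as its two carbon neighbours. C8 bears one hydrogen and is joined by a double bond to C3. C3 carries a methyl group and a hydroxyl group, so that end of the chain is an enol.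

The unit that travels is C4 with its hydrogen and its imine group: it leaves C5 and ends on C3, two bonds along the chain. C5-C8 rises to a double bond, and C3-C8 drops to a single bond. No hydrogen changes its place, and the methyl and hydroxyl groups stay on C3. At the saddle point the reacting atoms C3, C4, C5 and C8 form a ring of four atoms.

The product is again an open chain. C3 is now a saturated carbon with four neighbours: the methyl group, the hydroxyl group, C4 and C8. C5 now bears two double bonds, one to C8 and one to its nitrogen.

On geometries from B3LYP-D3(BJ)/def2-SVP throughout: electronic energies in the gas phase, with barriers from the minimum at the reactant end of the path. The barrier of this step: 87.5 kcal/mol at B3LYP/def2-SVP; 86.4 kcal/mol at B3LYP-D3(BJ)/def2-SVP; the move, -1.1 kcal/mol. In its class, 808 steps computed alike, the same change comes to -0.4 kcal/mol in the median and to between -1.4 kcal/mol and +0.4 kcal/mol in eight of ten: this step lies inside that span. The class's median move, -0.4 kcal/mol, is small: what counts on a next step of this class computed alike is the allowance: the barrier at B3LYP/def2-SVP with the median added came within 1.0 kcal/mol of the barrier at B3LYP-D3(BJ)/def2-SVP in eight of ten or more of these steps. On this step itself 87.5 kcal/mol with the median added gives 87.1 kcal/mol, 0.7 kcal/mol from the 86.4 kcal/mol at B3LYP-D3(BJ)/def2-SVP: within that allowance; without the median added the miss is 1.1 kcal/mol; this step is itself among the 808 steps counted.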